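`N#Cc1cccc([N:7]=[N+:4]=[N-:6])c1.N#CC[CH:8]=[CH2:9]`

Study notes, azide plus alkene. On the azide, N7 is the nitrogen that carries the aryl ring, and that ring has a cyano group of its own at a meta position. N4 is the central nitrogen with the formal plus charge, and N6 is the terminal nitrogen with the formal minus charge and no substituent. On the alkene, C8 is the inner carbon: it holds one hydrogen and the methylene that leads to the second cyano group. C9 is the bare methylene end. The reaction as drawn: `N#Cc1cccc([N:7]=[N+:4]=[N-:6])c1.N#CC[CH:8]=[CH2:9]>>N#CC[C@@H:8]1[N:6]=[N:4][N:7](c2cccc(C#N)c2)[CH2:9]1`. The step drawn here, read from left to right, is a 1,3-dipolar cycloaddition of an azide to an alkene.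

Reading the drawing, two bonds form, N7-C9 and N6-C8. That pairs the nitrogen bearing the aryl ring with the methylene end, and the bare nitrogen with the carbon that holds the side chain. C9-C8 drops to a single bond, and N7-N4 drops to a single bond. The new ring has five atoms: C8, N6, N4, N7 and C9. N7 keeps its aryl ring, and C8 keeps its side chain and is a stereocentre in the drawn product. Both cyano groups stand outside the ring and look the same on both sides of the arrow.

Ground rules for the numbers. Here the level is B3LYP-D3(BJ)/def2-SVP in the gas phase, energies are told in electronic energy and a barrier is measured from the complex of the two partners, save where something else is named. Charges are IAO charges and bond orders are Wiberg bond orders in the IAO basis.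

Now along the path, starting from the reactant end. Where does the transition state lie? 45% of the stretch of the path in which the bonds change lies before the transition state. The pairs to watch are N7 with C9 and N6 with C8: 45% of the way along the stretch of the path in which the bonds change, the electronic energy at B3LYP-D3(BJ)/def2-SVP in the gas phase lies 19.5 kcal/mol above the complex of the two partners; N7-C9 measures 2.13 Å (bond order 0.34), N6-C8 measures 2.13 Å (0.37).

How high is the barrier? The computed answer is a barrier that comes to 19.5 kcal/mol in electronic energy above the complex of the two partners at B3LYP-D3(BJ)/def2-SVP in the gas phase. Right beside it stands a barrier that comes to 23.5 kcal/mol in electronic energy above the complex of the two partners at ωB97M-V/def2-TZVP//B3LYP-D3(BJ)/def2-SVP in the gas phase.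

How far have the two forming bonds moved at the transition state? The two forming bonds have made 36% of their change in bond order at the transition state, on average: by that measure (under 40% early, over 60% late) it is early; where it lies on the way, in per cent of the stretch, is another measure. Along the path the bonds change in one stage.

Then the same two pairs, N7 with C9 and N6 with C8, once more: 97% of the way along the stretch of the path in which the bonds change, the electronic energy at B3LYP-D3(BJ)/def2-SVP in the gas phase lies 11.4 kcal/mol below the complex of the two partners; N7-C9 measures 1.60 Å (bond order 0.89), N6-C8 measures 1.58 Å (0.92). At 97% of that stretch the path is not yet at its end: the energy there lies 10.2 kcal/mol above the minimum at the product end of the path. The step comes with a reaction energy that comes to -21.6 kcal/mol in electronic energy between the minima at the two ends of the path at B3LYP-D3(BJ)/def2-SVP in the gas phase.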